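The bonds to be made and broken in `C[C:1](N)=[O:9].C[C:8]1([NH2:7])C[CH2:6]1>>[H]/[N:7]=[C:8](/C)C[CH2:6][C:1](C)(N)[OH:9]` are these: C6-C1 and H7-O9 form, while C8-C6 and N7-H7 break. In the molecule on the left, C1 carries a methyl group and an amino group and is double-bonded to O9. The molecule on the right is a three-membered ring of C8, C6 and a further methylene carbon, and C8 also bears a methyl group and the amino nitrogen N7. Loss of C8-C6 opens this ring, and C6 becomes attached to C1. H7 passes from N7 to O9. C8-N7 rises to a double bond and C1-O9 drops to a single bond. The product therefore has a hydroxyl group on C1 and a carbon-nitrogen double bond at C8, with two methylene groups between those carbons. At the saddle point of this step, the reacting atoms C1, O9, H7, N7, C8 and C6 form a ring of six atoms.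

The saddle point and the minima on both sides were optimised at B3LYP-D3(BJ)/def2-SVP in the gas phase. Three other levels are single points on those geometries, taken here as B3LYP/def2-SVP, then M06-2X/def2-TZVP, then ωB97M-V/def2-TZVP. Which way does each of them shift the barrier, and by how much? How high is the barrier at each level? The level is B3LYP-D3(BJ)/def2-SVP in the gas phase and the energies are given in electronic energy, unless something else is named; a barrier is counted from the separated molecules.

For the first of the three, set against B3LYP-D3(BJ)/def2-SVP, B3LYP/def2-SVP//B3LYP-D3(BJ)/def2-SVP raises the barrier, counted from the separated molecules, by 8.2 kcal/mol, both in electronic energy in the gas phase. Next in the order, set against B3LYP-D3(BJ)/def2-SVP, M06-2X/def2-TZVP//B3LYP-D3(BJ)/def2-SVP raises the barrier, counted from the separated molecules, by 9.0 kcal/mol, both in electronic energy in the gas phase. For the third, set against B3LYP-D3(BJ)/def2-SVP, ωB97M-V/def2-TZVP//B3LYP-D3(BJ)/def2-SVP raises the barrier, counted from the separated molecules, by 8.6 kcal/mol, both in electronic energy in the gas phase. In the calculation, the barriers themselves come in the same order of levels, beginning with the geometry's own: keeping the structures of the saddle point and of the minima on both sides as B3LYP-D3(BJ)/def2-SVP gave them, the barrier in electronic energy above the separated molecules in the gas phase is 43.7 kcal/mol at B3LYP-D3(BJ)/def2-SVP, 51.9 kcal/mol at B3LYP/def2-SVP, 52.7 kcal/mol at M06-2X/def2-TZVP and 52.3 kcal/mol at ωB97M-V/def2-TZVP.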